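`CC/[CH:5]=[CH:9]/[C+](Cl)[CH:1]=[CH2:2]`

The one bond to be made is C2-C5, and `CC/[CH:5]=[CH:9]/[C+](Cl)[CH:1]=[CH2:2]>>CC[C@H:5]1[CH2:2][CH+:1]C(Cl)=[CH:9]1` shows no bond that breaks outright. C2-C1 drops to a single bond, and C9-C5 drops to a single bond. C5 carries the ethyl group, and C2 is a methylene end of the chain. In the reactant the chlorine stands on the central carbon, which bears the formal positive charge as drawn. In the drawn product that formal charge stands on C1, beside the chlorine-bearing carbon, and a double bond joins the chlorine-bearing carbon to C9. The drawn product holds a five-membered ring.

The step drawn here, read from left to right, is a 4 pi electrocyclic ring closure of a pentadienyl cation.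

How high is the saddle point between these two structures? And what does the word barrier refer to, given that one and the same saddle point can be quoted as several numbers, each correct for its own kind of energy? For every figure that comes, the level is ωB97M-V/def2-TZVP//B3LYP-D3(BJ)/def2-SVP in the gas phase and the energies are given in electronic energy, unless something else is named; a barrier is counted from the reactant at its lowest located minimum.

The starting point is the bare quantity: the calculation finds a barrier in electronic energy above the reactant at its lowest located minimum at ωB97M-V/def2-TZVP//B3LYP-D3(BJ)/def2-SVP in the gas phase that comes to 14.3 kcal/mol. The vibrational ground level enters next, and the step shows a barrier in electronic energy with zero-point energy above the reactant at its lowest located minimum at ωB97M-V/def2-TZVP//B3LYP-D3(BJ)/def2-SVP in the gas phase that comes to 13.8 kcal/mol. Next comes a barrier in enthalpy above the reactant at its lowest located minimum at ωB97M-V/def2-TZVP//B3LYP-D3(BJ)/def2-SVP in the gas phase that comes to 13.2 kcal/mol.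

The quantity that enters a rate expression is the work it costs, at a given temperature and pressure, to bring a molecule to the saddle point with all thermal motion counted. For this step the computed value is a barrier in free energy (harmonic, 1 atm) above the reactant at its lowest located minimum at ωB97M-V/def2-TZVP//B3LYP-D3(BJ)/def2-SVP in the gas phase that comes to 14.6 kcal/mol. A different treatment of the low modes yields a barrier in free energy (low modes after Grimme, 1 atm) above the reactant at its lowest located minimum at ωB97M-V/def2-TZVP//B3LYP-D3(BJ)/def2-SVP in the gas phase that comes to 14.5 kcal/mol. A turn to the other standard state yields a barrier in free energy (harmonic, 1 M) above the reactant at its lowest located minimum at ωB97M-V/def2-TZVP//B3LYP-D3(BJ)/def2-SVP in the gas phase that comes to 14.6 kcal/mol. With both choices made, the step has a barrier in free energy (low modes after Grimme, 1 M) above the reactant at its lowest located minimum at ωB97M-V/def2-TZVP//B3LYP-D3(BJ)/def2-SVP in the gas phase that comes to 14.5 kcal/mol.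

Where does the step lead? The step has a -5.3 kcal/mol reaction energy in electronic energy between the minima at the two ends of the path at B3LYP-D3(BJ)/def2-SVP in the gas phase. The calculation also finds a -9.7 kcal/mol reaction energy in electronic energy between the minima at the two ends of the path at ωB97M-V/def2-TZVP//B3LYP-D3(BJ)/def2-SVP in the gas phase.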